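Which bonds change between the two structures of this step, and where does its barrier stand in its class? The reactant `CCOC(=O)[C:6]1=[CH:3]CCC[C@@H:1]1[N:9]=[N+:2]=[N-:8]` carries an azide group on C1, bound through N9, and an ethyl ester group on C6, the ring neighbour of C1. C6 is double-bonded to C3, which bears one hydrogen, and C1 bears one hydrogen too; three methylene groups link C3 to C1 and complete a six-membered carbon ring. The product is `CCOC(=O)[C:6]1=[CH:1]CCC[C@H:3]1[N:8]=[N+:2]=[N-:9]`. As drawn, from left to right, this step is a [3,3]-sigmatropic shift of an allylic azide (Winstein rearrangement). The two sides of this step are mirror images of one molecule, which a drawing without stereo marks does not show: the step is degenerate. The azide group is a chain of three nitrogens, N9, N2 and N8: N9 is bound to the ring, N2 in the middle has the formal positive charge, and N8 at the free end has the formal negative charge. At the free end of the chain N8-C3 forms, and at the bound end N9-C1 breaks. Within the ring, C1-C6 rises to a double bond and C6-C3 drops to a single bond. In the product C3 bears the azide group through N8 beside its one hydrogen, N9 is the free end with the formal negative charge, and C1, with its one hydrogen, is an alkene carbon. Every structure stays as optimised in the gas phase; a solvent model changes the energy alone; the level is B3LYP-D3(BJ)/def2-SVP throughout, and the kind of energy is electronic; each barrier stands above the reactant at its lowest located minimum. For this step the calculation gives a barrier of 26.0 kcal/mol in the gas phase and of 23.8 kcal/mol in a conductor-like polarizable continuum model of acetonitrile: the change of medium shifts the barrier by -2.2 kcal/mol. Across the 140 steps counted in this class, the barrier shifts by a median of -1.7 kcal/mol, in eight of ten steps by -2.6 kcal/mol to -0.7 kcal/mol; this step is not one of the counted; it lies within that span; this step carries the note above, and most steps with such a note were left out of such counts. Where a further step of this class comes in, the class's rule gives that step's barrier in the conductor-like model of acetonitrile as the one in the gas phase less 1.7 kcal/mol; the margin on that is 1.0 kcal/mol, the span's greatest distance from the median; the margin is on the shift alone, not on how true the continuum model is; the margin of this class is larger than half of its median shift (1.0 kcal/mol against 1.7 kcal/mol): in eight of ten counted steps the barrier shifts the same way, by -2.6 kcal/mol at one end and -0.7 kcal/mol at the other. Carried out on this step, the rule gives 26.0 kcal/mol less 1.7 kcal/mol, that is 24.3 kcal/mol; the barrier computed in the conductor-like model of acetonitrile is 23.8 kcal/mol; the two lie 0.5 kcal/mol apart, inside the margin; with nothing taken off the gap would be 2.2 kcal/mol.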